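Student: Which bonds have to be made and broken in `C[SiH:1](C)[C:5](c1ccccc1)=[O:4]>>C[SiH:1](C)[O:4][C:5]c1ccccc1`?

Tutor: Si1-O4 is the new bond to make, and Si1-C5 is the bond to break. The step drawn here, read from left to right, is a 1,2-shift of silicon from carbon to oxygen in an acylsilane. Start on the left of the arrow with the reactant, one neutral molecule. Its carbonyl carbon C5 is double-bonded to O4 and also bonded to the phenyl ring and to the silicon atom Si1. Si1 carries two methyl groups and one hydrogen. Oxygen O4 is terminal here, bonded to C5 alone. On the right of the arrow stands the product, again one neutral molecule made of the same atoms in a different connection. It is a silyl ether of a carbene. O4 now links Si1 and C5, with a single bond to each, and C5-O4 drops to a single bond. Once Si1-C5 is lost, C5 has two neighbours in the drawing, O4 and the phenyl ring. It bears no hydrogen and no formal charge, so the product's C5 is a divalent carbon, where the reactant's C5 has three neighbours and four bonds, counting the double bond to O4.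

The geometries, the harmonic frequencies and the energies all come from one level, B3LYP-D3(BJ)/def2-SVP in the gas phase; for both reaction energies the reactant side's energy is taken off the product side's: a difference between the reactant and the product, each at its lowest located minimum; in this class one molecule becomes another; each species counts as an ideal gas at 1 atm, 298.15 K. In electronic energy the reaction energy is 30.7 kcal/mol, in free energy 30.0 kcal/mol: this step's correction comes to -0.7 kcal/mol. The number of molecules stays the same, so translation and nearly all rotation carry over: the entropy term alone comes to -0.1 kcal/mol; the rest of the correction, -0.6 kcal/mol, is zero-point energy and thermal enthalpy. For the 14,077 computed steps of whatever class in which one molecule becomes another, the largest with 26 non-hydrogen atoms, the median of the corrections is 0.0 kcal/mol and four in five fall between -1.7 kcal/mol and +2.8 kcal/mol; without a class to go by, the estimate is the electronic reaction energy itself, give or take 2.8 kcal/mol. The 105 steps counted for this class have their median correction at -0.8 kcal/mol, and four in five of the corrections lie between -1.5 kcal/mol and -0.1 kcal/mol; this step lies inside that range. To estimate the reaction energy in free energy of a further step of this class, take 0.8 kcal/mol off its electronic reaction energy and allow 0.7 kcal/mol (how far that range reaches from its median); such a margin covers the correction alone and says nothing of how accurate either reaction energy is. Here the rule by the count of molecules leaves 30.7 kcal/mol as it stands, and the calculation gives 30.0 kcal/mol: a gap of 0.7 kcal/mol, inside that rule's margin of 2.8 kcal/mol. By the class's median, 30.7 kcal/mol less 0.8 kcal/mol, the estimate for this step is 29.9 kcal/mol: a gap of 0.1 kcal/mol to the computed 30.0 kcal/mol, inside the class's margin of 0.7 kcal/mol; the nearer estimate is the class's.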